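Reaction to work through: `C[C:5](=[CH2:1])[O:3][CH2:9][C:2]#[C:8]c1cccc([N+](=O)[O-])c1>>C[C:5]([CH2:1][C:8](c1cccc([N+](=O)[O-])c1)=[C:2]=[CH2:9])=[O:3]`. C5 carries a methyl group, the methylene end C1 and O3. O3 links on to the methylene carbon C9, which sits next to the alkyne carbon C2. The other alkyne carbon, C8, bears a benzene ring with a nitro group meta to the alkyne. So C1 and C8 are the two ends that can meet, and O3 and C9 are the pair that must part.

As drawn, from left to right, this step is a propargyl Claisen-type [3,3]-sigmatropic rearrangement to an allene.

C1-C8 forms and O3-C9 breaks. C5-O3 rises to a double bond, C1-C5 drops to a single bond, C2-C8 drops from a triple to a double bond, and C9-C2 rises to a double bond. The reacting atoms C1, C5, O3, C9, C2 and C8 form a ring of six atoms at the transition state.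

How high should the step be from the structures alone? The forecaster reasoned that the methyl on C5 should speed the step mildly. It reasoned that the aryl ring could delocalise the character building at C8. It expected a cost against these from bending an alkyne carbon toward allene geometry. The forecaster argued that turning the enol ether into a ketone should be a strong driving force. It expected part of that to be spent on a conjugated aryl alkyne becoming a less stable allene. The forecaster concluded that the step should clearly release energy.

Energies are given in electronic energy at ωB97M-V/def2-TZVP//B3LYP-D3(BJ)/def2-SVP in the gas phase and a barrier is counted from the reactant at its lowest located minimum, unless something else is named. The calculation gives a barrier of 32.3 kcal/mol in electronic energy above the reactant at its lowest located minimum at ωB97M-V/def2-TZVP//B3LYP-D3(BJ)/def2-SVP in the gas phase for this saddle point. The blind forecast of 29.0 kcal/mol for the barrier in electronic energy above the reactant at its lowest located minimum at ωB97M-V/def2-TZVP//B3LYP-D3(BJ)/def2-SVP in the gas phase proved 3.3 kcal/mol too low.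

Now the kinds of energy, one by one. Zero-point energy comes next, with a barrier of 30.7 kcal/mol in electronic energy with zero-point energy above the reactant at its lowest located minimum at ωB97M-V/def2-TZVP//B3LYP-D3(BJ)/def2-SVP in the gas phase. For enthalpy the calculation has a barrier of 30.4 kcal/mol in enthalpy above the reactant at its lowest located minimum at ωB97M-V/def2-TZVP//B3LYP-D3(BJ)/def2-SVP in the gas phase. The free energy comes to a barrier of 31.9 kcal/mol in free energy (harmonic, 1 atm) above the reactant at its lowest located minimum at ωB97M-V/def2-TZVP//B3LYP-D3(BJ)/def2-SVP in the gas phase. Low modes treated after Grimme give a barrier of 31.4 kcal/mol in free energy (low modes after Grimme, 1 atm) above the reactant at its lowest located minimum at ωB97M-V/def2-TZVP//B3LYP-D3(BJ)/def2-SVP in the gas phase. The standard state of a free energy for a dissolved species is the fixed concentration to which its value refers. At the molar standard state the harmonic treatment gives a barrier of 31.9 kcal/mol in free energy (harmonic, 1 M) above the reactant at its lowest located minimum at ωB97M-V/def2-TZVP//B3LYP-D3(BJ)/def2-SVP in the gas phase.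

Now the same geometries go to other levels. Keeping the structures of the saddle point and of the minima on both sides as B3LYP-D3(BJ)/def2-SVP gave them, the barrier in electronic energy above the reactant at its lowest located minimum in the gas phase is 27.9 kcal/mol at B3LYP-D3(BJ)/def2-SVP, 28.3 kcal/mol at PBE0-D3(BJ)/def2-TZVP, 33.0 kcal/mol at ωB97X-D/def2-SVP, 33.0 kcal/mol at ωB97X-D/def2-TZVP and 32.3 kcal/mol at ωB97M-V/def2-TZVP. Set against the geometry's own level, from B3LYP-D3(BJ)/def2-SVP to ωB97X-D/def2-TZVP//B3LYP-D3(BJ)/def2-SVP the barrier, counted from the reactant at its lowest located minimum, rises by 5.1 kcal/mol; both barriers are in electronic energy in the gas phase.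

Continuum solvent comes in last. At B3LYP-D3(BJ)/def2-SVP, in electronic energy, the SMD (solvation model based on density) continuum model of toluene in place of the gas phase moves the barrier, counted from the reactant at its lowest located minimum, by 0.1 kcal/mol: the two values count as about the same. At B3LYP-D3(BJ)/def2-SVP, in electronic energy, the SMD (solvation model based on density) continuum model of acetonitrile in place of the gas phase moves the barrier, counted from the reactant at its lowest located minimum, by 0.0 kcal/mol: the two values count as about the same.

The path ends with a -24.8 kcal/mol reaction energy in electronic energy between the minima at the two ends of the path at ωB97M-V/def2-TZVP//B3LYP-D3(BJ)/def2-SVP in the gas phase. The step comes with a -23.8 kcal/mol reaction energy in electronic energy between the reactant and the product, each at its lowest located minimum at ωB97M-V/def2-TZVP//B3LYP-D3(BJ)/def2-SVP in the gas phase. The blind forecast of -13.0 kcal/mol for the reaction energy in electronic energy between the reactant and the product, each at its lowest located minimum at ωB97M-V/def2-TZVP//B3LYP-D3(BJ)/def2-SVP in the gas phase proved 10.8 kcal/mol too high.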